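Let us put the two partners on the board and read what is drawn. The nucleophile is `[SH-:3]`, a sulfur atom, S3, that carries one hydrogen and the negative charge. The other partner is `Fc1ccc([CH2:7][Br:4])cc1`. Its reacting carbon, C7, is a methylene group: two hydrogens, one bond to the bromine Br4, one bond to a carbon of the benzene ring. The fluorine sits on the ring carbon opposite to the one that bears C7, so it is removed from the reacting centre by the whole ring. On the product side we draw `Fc1ccc([CH2:7][SH:3])cc1` and `[Br-:4]`: the charge that began on sulfur ends on bromine.

Two bonds change, and we can name them from the drawings alone. S3-C7 forms. C7-Br4 breaks. Nothing in the ring is redrawn, and the fluorine stays where it is.

What do we want to know, then? How does the path run, in how many stages? Where on it does the transition state lie? How high is the top? And which of the two bonds has come further when we stand at the top?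

We need two conventions on the board. On energies, what follows is electronic energy at B3LYP-D3(BJ)/ma-def2-SVP (with p functions on hydrogen) in a conductor-like polarizable continuum model of acetonitrile wherever nothing else is named, with each barrier counted from the complex of the two partners; the geometries were optimised in that medium too. On the bonds, by bond order is meant the Wiberg bond order in the IAO basis, by charge the IAO charge.

We start at the reactant end and look at where sulfur and bromine stand relative to C7: at 1% of the stretch of the path in which the bonds change the electronic energy at B3LYP-D3(BJ)/ma-def2-SVP (with p functions on hydrogen) in a conductor-like polarizable continuum model of acetonitrile is 2.5 kcal/mol above the complex of the two partners, with S3-C7 at 3.22 Å (bond order 0.05), C7-Br4 at 2.07 Å (0.85).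

As for the overall form of what comes next, the path runs in one stage. For the location of the top, the transition state lies at 37% of the stretch of the path in which the bonds change. Asked how that place is to be judged, the calculation says that judged by how far the bond changes have come, the transition state is early. On the question of the two bonds there, C7-Br4 is further along than S3-C7 at the transition state.

We can put a marker on each bond separately as well. For the bond to sulfur, S3-C7 reaches half of its change at 56% of the stretch of the path in which the bonds change. For the bond to bromine, C7-Br4 reaches half of its change at 39% of that stretch.

Now we walk past the top and look at the same two distances on the product side, with the bromine on its way to becoming the free anion of the drawing: at 75% of the stretch of the path in which the bonds change the electronic energy at B3LYP-D3(BJ)/ma-def2-SVP (with p functions on hydrogen) in a conductor-like polarizable continuum model of acetonitrile is 3.0 kcal/mol below the complex of the two partners, with S3-C7 at 2.35 Å (bond order 0.71), C7-Br4 at 2.85 Å (0.11).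

That leaves the height of the top, the question we held back until the geometry was on the board. The path we have just walked has a barrier in electronic energy above the complex of the two partners at B3LYP-D3(BJ)/ma-def2-SVP (with p functions on hydrogen) in a conductor-like polarizable continuum model of acetonitrile that comes to 6.4 kcal/mol. A second energy evaluation on the same geometries yields a barrier in electronic energy above the complex of the two partners at ωB97M-V/def2-TZVP//B3LYP-D3(BJ)/ma-def2-SVP (with p functions on hydrogen) in a conductor-like polarizable continuum model of acetonitrile that comes to 11.5 kcal/mol.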